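A: Here is the step as drawn: `C[N+:5](=[CH2:9])[CH-:10]/[CH:7]=[C:3](/C=O)[CH3:8]>>C[N:5]([CH3:9])/[CH:10]=[CH:7]\[C:3](C=O)=[CH2:8]`. On the left, C8 is a methyl carbon on C3, and C3 also bears a formyl group. C9 is a methylene carbon on N5, and N5 also bears a methyl group.

B: What links those two ends?

A: N5 is bonded to C10, C10 to C7, and C7 to C3. As drawn, N5 carries the positive charge and C10 the negative one. The right side has no formal charges.

B: Which atom moves?

A: H8. It sits on C8 on the left and on C9 on the right.

A: As drawn, from left to right, this step is a [1,6] shift of hydrogen from a methyl group, cis to the dipole on the far carbon of the vinyl group, to the methylene end of a vinyl azomethine ylide, giving an N-methyl-1-aminodiene.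

B: Then H8-C8 breaks and H8-C9 forms. What happens along the chain?

A: As drawn, C8-C3 rises to a double bond and C7-C10 rises to a double bond. C3-C7 drops to a single bond, and N5-C9 drops to a single bond. C9 ends as a methyl group on N5, beside the one already there, and the formyl group stays on C3.

B: The open questions are about energy, then. How high is the barrier? Counted from where, and in which kind of energy? How far does the number move when only the level of theory changes? And where does the step end?

A: The convention comes in here: unless something else is named, barriers are counted from the minimum at the reactant end of the path and given in electronic energy, in the gas phase, at ωB97M-V/def2-TZVP//B3LYP-D3(BJ)/def2-SVP. The step has an 8.0 kcal/mol barrier at ωB97M-V/def2-TZVP//B3LYP-D3(BJ)/def2-SVP in the gas phase, in electronic energy, above the minimum at the reactant end of the path.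

B: Hold the structures and change the level. What do the others give?

A: With the saddle point and the minima on both sides kept as optimised at B3LYP-D3(BJ)/def2-SVP, the barrier in electronic energy above the minimum at the reactant end of the path in the gas phase comes to 6.0 kcal/mol at B3LYP-D3(BJ)/def2-SVP, 7.6 kcal/mol at M06-2X/6-311+G(d,p), 6.4 kcal/mol at M06-2X/6-31G(d), 5.3 kcal/mol at ωB97X-D/def2-SVP and 8.0 kcal/mol at ωB97M-V/def2-TZVP.

B: Now each shift against the level of the geometries, one at a time.

A: Going from B3LYP-D3(BJ)/def2-SVP to M06-2X/6-311+G(d,p)//B3LYP-D3(BJ)/def2-SVP, in electronic energy in the gas phase, raises the barrier, counted from the minimum at the reactant end of the path, by 1.6 kcal/mol.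

B: And the next?

A: Going from B3LYP-D3(BJ)/def2-SVP to M06-2X/6-31G(d)//B3LYP-D3(BJ)/def2-SVP, in electronic energy in the gas phase, moves the barrier, counted from the minimum at the reactant end of the path, by 0.4 kcal/mol: the two values count as about the same.

B: And the remaining one?

A: Going from B3LYP-D3(BJ)/def2-SVP to ωB97X-D/def2-SVP//B3LYP-D3(BJ)/def2-SVP, in electronic energy in the gas phase, moves the barrier, counted from the minimum at the reactant end of the path, by 0.7 kcal/mol: the two values count as about the same.

B: Where does the path lead?

A: The step ends with a reaction energy of -12.6 kcal/mol at B3LYP-D3(BJ)/def2-SVP in the gas phase, in electronic energy, between the minima at the two ends of the path. The path carries a reaction energy of -17.2 kcal/mol at ωB97M-V/def2-TZVP//B3LYP-D3(BJ)/def2-SVP in the gas phase, in electronic energy, between the minima at the two ends of the path.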